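`C[C:7]1=[C:3](c2cccc(C(F)(F)F)c2)[CH2:1]O[CH2:5]1`

The bonds to follow are H1-C1, C5-H5 and H1-H5, and they stand in this reaction: `C[C:7]1=[C:3](c2cccc(C(F)(F)F)c2)[CH2:1]O[CH2:5]1>>C[c:7]1[c:3](-c2cccc(C(F)(F)F)c2)[cH:1]o[cH:5]1.[H][H]`. H1-C1 breaks, C5-H5 breaks, and H1-H5 forms. Both hydrogens leave the ring as one molecule, `[H][H]`. As drawn, from left to right, this step is a loss of dihydrogen from a five-membered ring (a 1,4-elimination across the ring).

What happens to the ring that stays behind? It has five atoms: C1, C3, C7, C5 and the oxygen, which stands between C1 and C5. C3 carries the phenyl ring with its trifluoromethyl group, and C7 carries the methyl group. The reactant has its double bond between C3 and C7. On the product side, C1-C3 gains double-bond character, C7-C5 gains double-bond character, and C3-C7 drops to a single bond. The drawn structures settle that much.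

Where do the structures of the path come from? The saddle point and the minima on both sides were optimised at B3LYP-D3(BJ)/def2-SVP, and each further level in this account is a single point on those geometries.

How high does the saddle point stand above the reactant? The level is B3LYP-D3(BJ)/def2-SVP in the gas phase and the energies are given in electronic energy, unless something else is named; a barrier is counted from the reactant at its lowest located minimum. The calculation finds a 51.1 kcal/mol barrier in electronic energy above the reactant at its lowest located minimum at B3LYP-D3(BJ)/def2-SVP in the gas phase.

What does the step cost from one side to the other? The whole step carries a reaction energy in electronic energy between the separate, relaxed molecules of the two sides at B3LYP-D3(BJ)/def2-SVP in the gas phase that comes to 14.3 kcal/mol.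

What do single points at ωB97M-V/def2-TZVP give for these two quantities? For the saddle point they return a 54.1 kcal/mol barrier in electronic energy above the reactant at its lowest located minimum at ωB97M-V/def2-TZVP//B3LYP-D3(BJ)/def2-SVP in the gas phase. For the whole step they return a reaction energy in electronic energy between the separate, relaxed molecules of the two sides at ωB97M-V/def2-TZVP//B3LYP-D3(BJ)/def2-SVP in the gas phase that comes to 15.7 kcal/mol. How large is the shift in the barrier? Set against B3LYP-D3(BJ)/def2-SVP, ωB97M-V/def2-TZVP//B3LYP-D3(BJ)/def2-SVP raises the barrier, counted from the reactant at its lowest located minimum, by 3.0 kcal/mol, both in electronic energy in the gas phase.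

The last question concerns ωB97X-D/6-311+G(d,p): what do its single points give? The saddle point comes out with a 55.7 kcal/mol barrier in electronic energy above the reactant at its lowest located minimum at ωB97X-D/6-311+G(d,p)//B3LYP-D3(BJ)/def2-SVP in the gas phase. The whole step comes out with a reaction energy in electronic energy between the separate, relaxed molecules of the two sides at ωB97X-D/6-311+G(d,p)//B3LYP-D3(BJ)/def2-SVP in the gas phase that comes to 17.4 kcal/mol. And the shift in the barrier here? Set against B3LYP-D3(BJ)/def2-SVP, ωB97X-D/6-311+G(d,p)//B3LYP-D3(BJ)/def2-SVP raises the barrier, counted from the reactant at its lowest located minimum, by 4.5 kcal/mol, both in electronic energy in the gas phase.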